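Read from the structures as drawn, the diene `CC(=O)O/[CH:2]=[CH:3]\[CH:1]=[CH2:7]` carries an acetoxy group on C2 and nothing but hydrogen on its other terminus, C7. The alkene partner `O=C/[CH:6]=[CH:9]/Cl` carries the aldehyde group on C6 and a chlorine atom on C9. The bonds C7-C6 and C2-C9 form, and they close a cyclohexene in which the acetoxy-bearing carbon is joined to the chlorine-bearing carbon. The product is `CC(=O)O[C@H]1C=CC[C@H](C=O)[C@H]1Cl`, and the transition state is an endo ring of six reacting atoms.

The forecaster reasoned that an oxygen substituent on the diene and an aldehyde on the alkene should ease the addition. It reasoned further that this way of joining the ends would be the less suited one electronically, and that it should cost something. The forecaster thought that chlorine next to the acetoxy group would add to the barrier. For the reaction energy the forecaster expected a large release from trading two pi bonds for two sigma bonds, and it expected the neighbouring substituents to trim that release slightly.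

A convention comes before any energy: the level is ωB97M-V/def2-TZVP//B3LYP-D3(BJ)/def2-SVP in the gas phase and the energies are given in electronic energy, unless something else is named; a barrier is counted from the separated molecules. For the saddle point the calculation gives a barrier of 22.4 kcal/mol in electronic energy above the separated molecules at ωB97M-V/def2-TZVP//B3LYP-D3(BJ)/def2-SVP in the gas phase. The blind forecast of 19.0 kcal/mol for the barrier in electronic energy above the separated molecules at ωB97M-V/def2-TZVP//B3LYP-D3(BJ)/def2-SVP in the gas phase was 3.4 kcal/mol too low. Across the whole step there is a -45.1 kcal/mol reaction energy in electronic energy between the separate, relaxed molecules of the two sides at ωB97M-V/def2-TZVP//B3LYP-D3(BJ)/def2-SVP in the gas phase. On this second quantity, the blind forecast of -36.0 kcal/mol for the reaction energy in electronic energy between the separate, relaxed molecules of the two sides at ωB97M-V/def2-TZVP//B3LYP-D3(BJ)/def2-SVP in the gas phase was 9.1 kcal/mol too high.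

The same saddle point can be quoted in other kinds of energy. With the vibrational ground level included, going from electronic energy to electronic energy with zero-point energy at B3LYP-D3(BJ)/def2-SVP in the gas phase raises the barrier, counted from the separated molecules, by 1.9 kcal/mol. One step further, going from electronic energy to enthalpy at B3LYP-D3(BJ)/def2-SVP in the gas phase moves the barrier, counted from the separated molecules, by 0.9 kcal/mol, which counts as about the same. The free energy is a different matter: going from electronic energy to free energy (harmonic, 1 atm) at B3LYP-D3(BJ)/def2-SVP in the gas phase raises the barrier, counted from the separated molecules, by 16.5 kcal/mol. At the other standard state the computed value is a barrier of 37.0 kcal/mol in free energy (harmonic, 1 M) above the separated molecules at ωB97M-V/def2-TZVP//B3LYP-D3(BJ)/def2-SVP in the gas phase. In the treatment of low modes after Grimme, the entropy of each vibration is interpolated between that of a harmonic oscillator and that of a free rotor, leaning toward the rotor as the vibration softens, while zero-point energy and enthalpy stay harmonic. Applied to this case, it yields a barrier of 37.2 kcal/mol in free energy (low modes after Grimme, 1 M) above the separated molecules at ωB97M-V/def2-TZVP//B3LYP-D3(BJ)/def2-SVP in the gas phase.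

There remains the starting point of the count. Taking the complex as the zero, one obtains a barrier of 25.1 kcal/mol in electronic energy above the complex of the two partners at ωB97M-V/def2-TZVP//B3LYP-D3(BJ)/def2-SVP in the gas phase. With the geometry method alone, counted from the complex of the two partners the barrier in electronic energy at B3LYP-D3(BJ)/def2-SVP in the gas phase is 5.8 kcal/mol higher than counted from the separated molecules. Keep basis-set superposition in mind: with a double-zeta basis, partners that sit close use each other's basis functions, so the complex and the saddle point both come out a few kcal/mol too low relative to the separated molecules.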